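How far along its path does the saddle point of this step lie, how does that go with the reaction energy, and does this step go with its class? Read off the structures in `CN(C)C(=O)c1ccccc1-[c:2]1[n:1][n:7][n:3](C)[n:9]1>>CN(C)C(=O)c1ccccc1[C:2]#[N+:9][N-:3]C.[N:1]#[N:7]`, C2 carries a substituted phenyl group and N3 carries a methyl group. That phenyl group bears a dimethylamide group on the ring carbon next to the one bonded to C2, so the amide stands ortho to the tetrazole. As drawn, from left to right, this step is a loss of dinitrogen from a 2,5-disubstituted tetrazole to a nitrile imine.

The reactant holds a five-membered ring of one carbon and four nitrogens. Going round that ring, the atoms run C2, N1, N7, N3, N9 and back to C2. C2 therefore sits between N1 and N9, and N3 sits between N7 and N9. N9 is the ring atom bonded to both substituted ring atoms. N1, N7 and N9 carry no substituent of their own.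

Two bonds break: C2-N1 breaks and N3-N7 breaks. These are the two ring bonds that tie the pair N1 and N7 to the remainder of the ring, so that pair departs as dinitrogen, drawn with a triple bond between N1 and N7. No bond forms between atoms that were apart. What remains is an open chain: the substituted phenyl group on C2, then N9, then N3 with its methyl group. In that chain C2-N9 is drawn as a triple bond, N9 bears a formal positive charge and N3 a formal negative charge, whereas the reactant is drawn with no formal charges at all. The dimethylamide group is drawn the same on both sides, and the methyl group stays on N3. One molecule enters the step and two leave it. The path therefore has the tetrazole at one end, and the nitrile imine with dinitrogen at the other. At its saddle point the two bonds to follow are C2-N1 and N3-N7, each on its way from the ring bond of the reactant to its loss in the products.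

At B3LYP-D3(BJ)/def2-SVP in the gas phase: electronic energies, counted from the minimum at the reactant end of the path; a bond's progress is the share made of its change in Wiberg bond order between the path's two ends. The step has a barrier of 41.9 kcal/mol and a reaction energy of +21.0 kcal/mol. The saddle point in numbers: C2-N1 1.79 Å (bond order 0.54) and N3-N7 2.14 Å (bond order 0.35). The 74 steps of its class, computed alike, have a median of 68% for how far the two breaking bonds have come at the saddle point, and eight of ten lie between 67% and 71%; here it is 67% on the mean: this step lies at the lower edge of that span, within a point of its end. Of these steps the half with a reaction energy of +20.4 kcal/mol or under has its saddle points at a median of 68%, the other half at 69%: within a point of each other: in this class the two halves do not part; this step is of the more uphill half. Three classes, computed alike and ordered by their median reaction energies, each with that median and, behind it, the median of how far the bonds have come at its saddle points: a 1,3-dipolar cycloaddition of a nitrile ylide to an alkyne, 46 steps: -91.5 kcal/mol, 16%; a [2+2] cycloaddition of a ketene with a carbonyl compound to a beta-lactone, 342 steps: -30.7 kcal/mol, 34%; this step's class, 74 steps: +20.4 kcal/mol, 68%. On a next step of this step's class allow for 3 points to either side of the class's median: eight of ten or more of its steps lie within that.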